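Start with the groups in the drawing: `O=[C:6]1[CH:5]=[C:9](c2ccccc2)[C@@H:4]1C1OCCO1>>O=[C:6]=[CH:5]/[C:9](c1ccccc1)=[CH:4]\C1OCCO1`. C6 carries the carbonyl oxygen. C9 carries a phenyl ring, C4 carries a dioxolanyl group and one hydrogen, and C5 carries one hydrogen. The carbonyl carbon sits in a four-membered ring.

The step drawn here, read from left to right, is an electrocyclic ring opening of a cyclobutenone to a vinylketene.

What has to change? C6-C4 breaks. C6-C5 rises to a double bond, C9-C4 rises to a double bond, and C5-C9 drops to a single bond.

What would you expect before any calculation? The forecaster reasoned, mistakenly, that the phenyl ring on C9 would conjugate with both new double bonds; the ring conjugates directly with C9-C4 and is only cross-conjugated with C6-C5. From its premise, the forecaster reasoned that the conjugation would ease the saddle point and the product alike. The forecaster expected the dioxolanyl group on C4 to turn inward toward the ketene, and it expected that turn to raise the barrier. The forecaster argued that loss of the four-membered ring would drive the opening, but it argued that the new ketene would cost energy. The forecaster concluded that the product should lie above the reactant, with the phenyl conjugation keeping that gap in check.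

So how high is the climb? Fix the convention first: energies are given in electronic energy at ωB97M-V/def2-TZVP//B3LYP-D3(BJ)/def2-SVP in the gas phase, unless something else is named, and a barrier is counted from the reactant at its lowest located minimum. The calculation finds a barrier of 30.9 kcal/mol in electronic energy above the reactant at its lowest located minimum at ωB97M-V/def2-TZVP//B3LYP-D3(BJ)/def2-SVP in the gas phase. The blind forecast of 30.0 kcal/mol for the barrier in electronic energy above the reactant at its lowest located minimum at ωB97M-V/def2-TZVP//B3LYP-D3(BJ)/def2-SVP in the gas phase came out 0.9 kcal/mol too low, which counts as a hit.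

Now walk through the kinds of energy, beginning from that bare electronic value. The first rung brings a barrier of 29.1 kcal/mol in electronic energy with zero-point energy above the reactant at its lowest located minimum at ωB97M-V/def2-TZVP//B3LYP-D3(BJ)/def2-SVP in the gas phase. The second rung brings a barrier of 29.1 kcal/mol in enthalpy above the reactant at its lowest located minimum at ωB97M-V/def2-TZVP//B3LYP-D3(BJ)/def2-SVP in the gas phase. The third rung brings a barrier of 28.9 kcal/mol in free energy (harmonic, 1 atm) above the reactant at its lowest located minimum at ωB97M-V/def2-TZVP//B3LYP-D3(BJ)/def2-SVP in the gas phase. The fourth rung brings a barrier of 29.1 kcal/mol in free energy (low modes after Grimme, 1 atm) above the reactant at its lowest located minimum at ωB97M-V/def2-TZVP//B3LYP-D3(BJ)/def2-SVP in the gas phase.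

What is a standard state? The standard state of a free energy for a dissolved species is the reference concentration, or for a gas the reference pressure, at which each species is counted. Now the reference moves from pressure to concentration. The fifth rung brings a barrier of 28.9 kcal/mol in free energy (harmonic, 1 M) above the reactant at its lowest located minimum at ωB97M-V/def2-TZVP//B3LYP-D3(BJ)/def2-SVP in the gas phase. The sixth rung brings a barrier of 29.1 kcal/mol in free energy (low modes after Grimme, 1 M) above the reactant at its lowest located minimum at ωB97M-V/def2-TZVP//B3LYP-D3(BJ)/def2-SVP in the gas phase.

Next, keep the geometries and vary the method: the barrier in electronic energy above the reactant at its lowest located minimum in the gas phase, always with the saddle point and the minima on both sides as optimised at B3LYP-D3(BJ)/def2-SVP, comes to 28.2 kcal/mol at B3LYP-D3(BJ)/def2-SVP, 30.3 kcal/mol at M06-2X/6-311+G(d,p), 32.6 kcal/mol at ωB97X-D/6-311+G(d,p), 33.8 kcal/mol at ωB97X-D/def2-SVP and 30.9 kcal/mol at ωB97M-V/def2-TZVP. How far does each one sit from the starting point of that row? Going from B3LYP-D3(BJ)/def2-SVP to M06-2X/6-311+G(d,p)//B3LYP-D3(BJ)/def2-SVP, in electronic energy in the gas phase, raises the barrier, counted from the reactant at its lowest located minimum, by 2.1 kcal/mol. Next, going from B3LYP-D3(BJ)/def2-SVP to ωB97X-D/6-311+G(d,p)//B3LYP-D3(BJ)/def2-SVP, in electronic energy in the gas phase, raises the barrier, counted from the reactant at its lowest located minimum, by 4.4 kcal/mol. Finally, going from B3LYP-D3(BJ)/def2-SVP to ωB97X-D/def2-SVP//B3LYP-D3(BJ)/def2-SVP, in electronic energy in the gas phase, raises the barrier, counted from the reactant at its lowest located minimum, by 5.6 kcal/mol.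

Where does the step lead? The path ends with a reaction energy of 4.6 kcal/mol in electronic energy between the minima at the two ends of the path at ωB97M-V/def2-TZVP//B3LYP-D3(BJ)/def2-SVP in the gas phase. It also shows a reaction energy of 3.7 kcal/mol in electronic energy between the minima at the two ends of the path at B3LYP-D3(BJ)/def2-SVP in the gas phase. The two sides have a reaction energy of 4.5 kcal/mol in electronic energy between the separate, relaxed molecules of the two sides at ωB97M-V/def2-TZVP//B3LYP-D3(BJ)/def2-SVP in the gas phase. The blind forecast of 4.0 kcal/mol for the reaction energy in electronic energy between the separate, relaxed molecules of the two sides at ωB97M-V/def2-TZVP//B3LYP-D3(BJ)/def2-SVP in the gas phase came out 0.5 kcal/mol too low, which counts as a hit.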